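You begin with the drawing, and with the groups on and next to the reacting atoms: `CS[C:11]1=[C:8](C)[C@@H:2]2[C:4](=O)[O:6][C@H:9]1[C:7](C(F)(F)F)=[CH:10]2>>O=[C:4]=[O:6].CS[c:11]1[cH:9][c:7](C(F)(F)F)[cH:10][cH:2][c:8]1C`. On the left stands a single bicyclic molecule whose two bridgeheads, C2 and C9, each carry one hydrogen. The step drawn here, read from left to right, is a retro-Diels-Alder loss of carbon dioxide from the bicyclic adduct of a 2-pyrone and an alkyne. What links those bridgeheads? Three bridges of two atoms each: C4 and O6, C8 and C11, C7 and C10. The bridge of C4 and O6 is a cyclic ester, with C4 as the carbonyl carbon bonded to C2 and O6 as the oxygen bonded to C9. And what stands beside the bridgeheads? Next to C2 you find C8, which carries a methyl group and is double-bonded to C11, and C11 carries a methylsulfanyl group and is bonded to C9. Also next to C9 you find C7, which carries a trifluoromethyl group and is double-bonded to C10, and C10 carries a hydrogen and is bonded to C2. Which bonds change as drawn? C2-C4 breaks, and C9-O6 breaks. C4 and O6 leave as carbon dioxide, `O=[C:4]=[O:6]`: O6-C4 rises to a double bond, and C4 now bears two doubly bonded oxygens. The other product is `CS[c:11]1[cH:9][c:7](C(F)(F)F)[cH:10][cH:2][c:8]1C`, and what is new in it is a benzene ring of C2, C8, C11, C9, C7 and C10. C2-C10, C2-C8, C7-C9 and C9-C11 gain double-bond character there, and C2 and C9 each now bear one hydrogen and two ring neighbours. Both barriers are electronic energies in the gas phase, counted from the reactant at its lowest located minimum, on geometries from B3LYP-D3(BJ)/def2-SVP. At B3LYP-D3(BJ)/def2-SVP this step's barrier is 16.5 kcal/mol, at ωB97M-V/def2-TZVP 20.7 kcal/mol: a move by +4.2 kcal/mol. Its class, 357 steps computed alike, has a median of +4.8 kcal/mol for that change, with eight of ten from +4.3 kcal/mol to +5.3 kcal/mol: this step lies under the lower end of that span. The barrier at ωB97M-V/def2-TZVP of a next step computed alike is estimated by its barrier at B3LYP-D3(BJ)/def2-SVP with the class's median added, give or take 0.5 kcal/mol: of the steps counted, eight of ten or more bear that out. With nothing added this step's barriers at B3LYP-D3(BJ)/def2-SVP and at ωB97M-V/def2-TZVP lie 4.2 kcal/mol apart; adding the median gives 21.3 kcal/mol and leaves 0.6 kcal/mol: outside the allowance. This step is itself among the 357 steps counted.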